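`COC(=O)C[C:4]#[N+:9][S-:8].C1C[C:5](=[O:6])CCO1`

Bonds to make: C4-C5 and S8-O6, in the step `COC(=O)C[C:4]#[N+:9][S-:8].C1C[C:5](=[O:6])CCO1>>COC(=O)C[C:4]1=[N:9][S:8][O:6][C:5]12CCOCC2`. No bond has to break outright. C5-O6 drops to a single bond. C4-N9 is drawn triple on the left and double on the right. I read the partners. One is a chain with C4, N9 and S8 in a row, and a methylene joins C4 to the ester group. The other is a six-membered ring with an oxygen in it and a carbonyl group, C5 and O6, across from that oxygen. The product carries a new five-membered ring, joined at one carbon to the old six-membered ring.

The step drawn here, read from left to right, is a 1,3-dipolar cycloaddition of a nitrile sulfide to a carbonyl group. This way round is one of two ways in which these two partners could add; calculation alone does not settle which way such partners take in an experiment.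

Now the calculation. I have one set of structures: the saddle point and the minima on both sides were optimised at B3LYP-D3(BJ)/def2-SVP in gas phase. What stands open? How high is the barrier at that level? What does the reaction energy come to? And what becomes of both numbers when I keep these structures and change the level?

Energies are given in electronic energy at B3LYP-D3(BJ)/def2-SVP in the gas phase and a barrier is counted from the separated molecules, unless something else is named. I begin at the geometry's own level. For the step as drawn, the calculation finds a barrier of 15.3 kcal/mol in electronic energy above the separated molecules at B3LYP-D3(BJ)/def2-SVP in the gas phase. For the whole step I get a reaction energy that comes to -17.6 kcal/mol in electronic energy between the separate, relaxed molecules of the two sides at B3LYP-D3(BJ)/def2-SVP in the gas phase.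

Next I keep the basis set and turn to a single point at B3LYP/def2-SVP. Here the barrier is a barrier of 24.4 kcal/mol in electronic energy above the separated molecules at B3LYP/def2-SVP//B3LYP-D3(BJ)/def2-SVP in the gas phase. The two sides of the step stand at a reaction energy that comes to -7.0 kcal/mol in electronic energy between the separate, relaxed molecules of the two sides at B3LYP/def2-SVP//B3LYP-D3(BJ)/def2-SVP in the gas phase. Which way does the shift go, and by how much? From B3LYP-D3(BJ)/def2-SVP to B3LYP/def2-SVP//B3LYP-D3(BJ)/def2-SVP the barrier, counted from the separated molecules, rises by 9.1 kcal/mol; both barriers are in electronic energy in the gas phase.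

Now I keep the functional and change the basis set, which brings me to B3LYP-D3(BJ)/def2-TZVP. On the same structures I write down a barrier of 18.7 kcal/mol in electronic energy above the separated molecules at B3LYP-D3(BJ)/def2-TZVP//B3LYP-D3(BJ)/def2-SVP in the gas phase. The step as a whole comes out with a reaction energy that comes to -16.7 kcal/mol in electronic energy between the separate, relaxed molecules of the two sides at B3LYP-D3(BJ)/def2-TZVP//B3LYP-D3(BJ)/def2-SVP in the gas phase. What is the shift this time? From B3LYP-D3(BJ)/def2-SVP to B3LYP-D3(BJ)/def2-TZVP//B3LYP-D3(BJ)/def2-SVP the barrier, counted from the separated molecules, rises by 3.4 kcal/mol; both barriers are in electronic energy in the gas phase.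

I stay on that basis set and take another functional, M06-2X/def2-TZVP. On the same geometries I now have a barrier of 22.8 kcal/mol in electronic energy above the separated molecules at M06-2X/def2-TZVP//B3LYP-D3(BJ)/def2-SVP in the gas phase. For the two sides I note a reaction energy that comes to -22.6 kcal/mol in electronic energy between the separate, relaxed molecules of the two sides at M06-2X/def2-TZVP//B3LYP-D3(BJ)/def2-SVP in the gas phase. And the shift? From B3LYP-D3(BJ)/def2-SVP to M06-2X/def2-TZVP//B3LYP-D3(BJ)/def2-SVP the barrier, counted from the separated molecules, rises by 7.5 kcal/mol; both barriers are in electronic energy in the gas phase.

One level remains, ωB97M-V/def2-TZVP. The same saddle point now stands at a barrier of 20.2 kcal/mol in electronic energy above the separated molecules at ωB97M-V/def2-TZVP//B3LYP-D3(BJ)/def2-SVP in the gas phase. The step as a whole has a reaction energy that comes to -27.8 kcal/mol in electronic energy between the separate, relaxed molecules of the two sides at ωB97M-V/def2-TZVP//B3LYP-D3(BJ)/def2-SVP in the gas phase. I close with the last shift. From B3LYP-D3(BJ)/def2-SVP to ωB97M-V/def2-TZVP//B3LYP-D3(BJ)/def2-SVP the barrier, counted from the separated molecules, rises by 4.9 kcal/mol; both barriers are in electronic energy in the gas phase.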